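What does this step ask of anyone who sees only its structures: `C/[CH:4]=[CH:5]/[CH2:2][CH2:8]/[CH:6]=[CH:1]/c1ccc(O)cc1>>C[C@H:4]([CH:5]=[CH2:2])[C@H:1](c1ccc(O)cc1)[CH:6]=[CH2:8]`? On seeing them, the forecaster reasoned that the para-hydroxyphenyl group on C1 would delocalise the allyl-like character of that carbon at the saddle point. The step drawn here, read from left to right, is a Cope rearrangement. In the reactant, C4 carries the methyl group and C1 the para-hydroxyphenyl group, and C2 and C8 are the two saturated carbons between the double bonds C4-C5 and C6-C1. C4-C1 forms and C2-C8 breaks, while C5-C2 and C8-C6 rise to double bonds and C4-C5 and C6-C1 drop to single bonds.

The forecaster expected the ring on C1 to lower the barrier and to pull the saddle point toward longer partial bonds. It reasoned that the methyl group on C4 would help slightly in the same direction. The forecaster argued that the reactant would enjoy conjugation between the C6-C1 double bond and the ring, and that the product would have two terminal vinyl groups with the ring on a saturated carbon. It concluded that the step should be uphill in electronic energy. The saddle point should then lie somewhat past the midpoint, the forecaster reasoned. The forecaster expected C2-C8 to be well stretched and C4-C1 to be comparatively advanced. It guessed a barrier a little below that of the bare parent diene, and it guessed one length each for C2-C8 and C4-C1. The forecaster concluded that the transition state would be late.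

What has to be settled before any energy means anything? Energies are given in electronic energy at B3LYP-D3(BJ)/def2-TZVP//B3LYP-D3(BJ)/def2-SVP in the gas phase and a barrier is counted from the reactant at its lowest located minimum, unless something else is named. How far apart do the two ends of the step lie? The computed step has a reaction energy of 7.5 kcal/mol in electronic energy between the reactant and the product, each at its lowest located minimum at B3LYP-D3(BJ)/def2-TZVP//B3LYP-D3(BJ)/def2-SVP in the gas phase. And how high is the climb between them? The calculation gives a barrier that comes to 33.5 kcal/mol in electronic energy above the reactant at its lowest located minimum at B3LYP-D3(BJ)/def2-TZVP//B3LYP-D3(BJ)/def2-SVP in the gas phase. The blind forecast of 33.0 kcal/mol for the barrier in electronic energy above the reactant at its lowest located minimum at B3LYP-D3(BJ)/def2-TZVP//B3LYP-D3(BJ)/def2-SVP in the gas phase proved 0.5 kcal/mol too low, which counts as a hit.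

An energy says nothing about geometry, so the bonds need asking one at a time. For the bond that forms, the calculation has a C4-C1 distance of 1.56 Å at the product end of the path, set against a C4-C1 distance of 2.16 Å at the transition state. The forecast of 2.05 Å for C4-C1 proved 0.11 Å too short, which counts as a hit. The bond that breaks has a C2-C8 distance of 1.55 Å at the reactant end of the path and a C2-C8 distance of 2.26 Å at the transition state. The forecast of 2.15 Å for C2-C8 proved 0.11 Å too short, which counts as a hit. Can the two be put side by side? C2-C8 at the transition state, 2.26 Å, is longer than C4-C1, 2.16 Å.

Lengths alone leave the look of the transition state open, and a further definition is needed to go on: charges are IAO charges and bond orders are Wiberg bond orders in the IAO basis, at B3LYP-D3(BJ)/def2-SVP. The two bonds in question carry a C4-C1 bond order of 0.43 at the transition state and a C2-C8 bond order of 0.35. Their neighbours show a C5-C2 bond order of 1.53 and a C8-C6 bond order of 1.55. The remaining two bonds of the ring show a C4-C5 bond order of 1.38 and a C6-C1 bond order of 1.34. What do the carbons at the ends of the new bond carry? On C4 the path runs from a charge of -0.13 e on C4 at the reactant end of the path to a charge of -0.10 e on C4 at the transition state. On C1 it runs from a charge of -0.14 e on C1 at the reactant end of the path to a charge of -0.12 e on C1 at the transition state.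

How far has each bond come on its way? C4-C1 has covered 45% of the way to its product bond order, and C2-C8 has covered 65% of the way to its product bond order. The two forming and breaking bonds have made 55% of their change in bond order on average, and the structure has a synchronicity of 0.82 at the transition state. Does anything lie between the two ends of the step? The path runs in one stage. That leaves the position of the saddle point along the path. The blind forecast that the transition state would be late does not hold: this is a central transition state.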